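The forecaster thought first of a ring closure in which two new bonds would be made in one go. Let us put the structures on the board and follow that thought. We have `CC(=O)[C:7]#[N+:1][O-:5]` on the left and `[CH2:8]=[C:9](C)C#N` on the right, and partner A is `CC(=O)[C:7]#[N+:1][O-:5]`, which bears N1, O5 and C7, and partner B is `[CH2:8]=[C:9](C)C#N`, which bears C8 and C9. The atoms C7, N1 and O5 stand in a row, with an acetyl group on C7, a formal positive charge on N1 and a formal negative charge on O5. On the other molecule, C8 is a methylene end, and C9 carries a methyl group and a cyano group. The product is `CC(=O)[C:7]1=[N:1][O:5][C@:9](C)(C#N)[CH2:8]1`, a five-membered ring as drawn. To get there, C7-C8 forms and O5-C9 forms. The triple bond C7-N1 drops to a double bond, and the double bond C8-C9 drops to a single bond.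

What did the forecaster make of this? The forecaster reasoned that C8 would be the open end of the alkene with the larger orbital coefficient. It reasoned that C9 would be harder for the oxygen to reach, since C9 bears both the methyl and the cyano group. The forecaster judged the oxygen end to be the less tightly binding terminus of the three-atom unit. It therefore expected the carbon-oxygen contact to be distinctly longer than the carbon-carbon contact at the saddle point.

For the barrier, the forecaster weighed two things. The forecaster argued that the acetyl group would make one partner poor in electrons and that the cyano group would do the same to the other. Neither was expected to act as a strong donor, so the orbital gap was expected to stay fairly wide. On the other side, the forecaster assumed that additions of this kind would cost little distortion and would release a great deal of energy. Its guessed barrier was the balance of these two lines of thought. The forecaster inferred that long forming bonds and a strongly downhill reaction should put the transition state early on the path.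

Now we turn to the geometry, and we take the two contacts one by one. In the optimised saddle point the reacting atoms form a ring of five atoms, and we find C7-C8 at 2.15 Å at the transition state. On that carbon-carbon distance, the forecast of 2.15 Å for C7-C8 is exactly the calculated value and counts as a hit. The other closing contact of the same structure is O5-C9 at 2.62 Å. The forecast of 2.50 Å for O5-C9 is 0.12 Å shorter than the calculated value and counts as a hit.

Next we ask how high the saddle point lies. A word on conventions before we write an energy on the board: energies are given in electronic energy at M06-2X/def2-TZVP//B3LYP-D3(BJ)/def2-SVP in the gas phase, unless something else is named, and a barrier is counted from the separated molecules. We can look at the pieces of the climb, where the calculation finds that the electronic distortion energy of partner B at B3LYP-D3(BJ)/def2-SVP in the gas phase, 3.3 kcal/mol, is smaller than that of partner A, 14.3 kcal/mol. Set against these costs is an electronic interaction energy of -13.0 kcal/mol between the two distorted partners at the transition state at B3LYP-D3(BJ)/def2-SVP in the gas phase. The frontier orbitals are worth a line as well: the gap from the HOMO of partner A to the LUMO of partner B at B3LYP-D3(BJ)/def2-SVP, 6.2 eV, is larger than the gap from the HOMO of partner B to the LUMO of partner A at B3LYP-D3(BJ)/def2-SVP, 5.4 eV. At the level of the geometry itself we get a barrier of 4.5 kcal/mol in electronic energy above the separated molecules at B3LYP-D3(BJ)/def2-SVP in the gas phase. The refined single-point energy yields a barrier of 11.6 kcal/mol in electronic energy above the separated molecules at M06-2X/def2-TZVP//B3LYP-D3(BJ)/def2-SVP in the gas phase. As to the height, then, the blind forecast of 14.0 kcal/mol for the barrier in electronic energy above the separated molecules at M06-2X/def2-TZVP//B3LYP-D3(BJ)/def2-SVP in the gas phase lies 2.4 kcal/mol over the calculated value.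

The energy of the whole step goes in the corner of the board, computed as a -46.5 kcal/mol reaction energy in electronic energy between the separate, relaxed molecules of the two sides at M06-2X/def2-TZVP//B3LYP-D3(BJ)/def2-SVP in the gas phase.

The remaining question is where on the path the saddle point stands. For that we need bond orders, and by bond order is meant the Wiberg bond order in the IAO basis, by charge the IAO charge, at B3LYP-D3(BJ)/def2-SVP. For the two closing contacts, C7-C8 stands at 30% of its change in bond order at the transition state, and O5-C9 stands at 15% of its change in bond order. For the pair, on average the two forming bonds stand at 22% of their change in bond order. The bonds within the two partners can be read at the same point: we have C7-N1 with a bond order of 2.04, C8-C9 with a bond order of 1.60 and N1-O5 with a bond order of 1.48. About the position of the saddle point, the blind forecast that the transition state would be early holds: the transition state is early.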